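How high is the barrier for this nickel step? Turn to the drawing, which runs from a nickel alkyl to a nickel hydride alkene complex: `[Ni:1]([Br:3])([C@H:4](C(=O)OC)[CH2:5]c1c2c(c(cc1)NS(=O)(c1ccc(cc1)C)=O)nccc2)<-[C:2]1N(C)C(C)=C(C)N1C>>[NiH:1]<-1([Br:3])(<-[CH:5](=[CH:4]1C(OC)=O)c1ccc(NS(=O)(c2ccc(cc2)C)=O)c2ncccc21)<-[C:2]1N(C(=C(C)N1C)C)C`. The step is the loss of a beta hydrogen from a nickel alkyl to the metal. C4 bears a methyl ester, and C5 bears a quinoline ring system that carries a toluenesulfonamide group. A neural network potential named OrbMol v2 provided both energies and geometries. Now read what sits on the metal. At the start Ni1 bears a tetramethyl imidazolylidene carbene and bromide. In the drawing Ni1-H5 forms, and C5-H5 breaks; C5 joins Ni1 as part of the bound alkene. Though it is not drawn, at the start H5 and C5 are already held by Ni1, an agostic contact.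

The forecaster saw the drawing, the kind of step, the method and a note on the starting form, and no number. The forecaster took the start for a neutral, low-coordinate nickel alkyl and reasoned that much of the approach of H5 to Ni1 was already paid for, leaving a short motion in which C5-H5 stretched, C5 slid towards Ni1 and C4-C5 gained double-bond character. It judged such steps on nickel to be shallow, the cost lying mainly in breaking a weakened bond before the hydride bond and back-donation to the alkene had fully developed. The ester on C4 made the alkyl carbon a poorer donor, it argued, yet also made the emerging alkene a good acceptor from a metal enriched by the carbene. The aryl group on C5 was thought to ease the passage by conjugating with the new double bond, though its bulk weakened the agostic contact and crowded the alkene on the metal. The sulfonamide and the quinoline nitrogen, unbound here, were given only weak roles. It placed the product modestly uphill, with a strong metal-alkyl bond and a carbon-hydrogen bond traded for a hydride bond and a side-on alkene. It also called the saddle late, with Ni1-H5 already near its final length and slightly longer than the finished bond.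

What did the calculation find? Take the geometry first. The complex was taken as a singlet throughout. In the reactant form C5-H5 measures 1.21 Å. In the reactant form Ni1-C5 comes to 2.11 Å. How far does H5 travel to reach the metal? Ni1-H5 moves from 1.64 Å through 1.45 Å at the transition state to 1.44 Å. On Ni1-H5 at the saddle point the forecaster said 1.49 Å, which is 0.04 Å too long. No length is given for C5-H5 at the transition state, where the method is less certain. What happens to the other bonds around the metal? Ni1-C4 runs from 1.92 Å in the reactant form to 2.02 Å in the transition state. C4-C5 passes from 1.48 Å in the reactant form to 1.40 Å in the transition structure and to 1.37 Å in the product form. At the transition state Ni1-Br3 comes to 2.36 Å; it is 2.30 Å in the reactant form and 2.39 Å in the product form. Ni1-C2 stands at 1.90 Å at the saddle point, against 1.93 Å in the reactant form and 1.87 Å in the product form. And what shape does the complex take at the end? The bound alkene ends with its two groups on opposite sides of the double bond. On Ni1, C4 lies opposite C2 at the start and the former H5 opposite Br3 at the end; forms with the ligands rearranged were not computed.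

Now for the energies. OrbMol v2 aims to copy ωB97M-V/def2-TZVPD; a small network taught at this level on like steps corrected the electronic energies. Electronic energies include no zero-point energy, while a hydrogen moves in this step. Barriers are counted from the starting form, in gas-phase electronic energy, save where noted. The step takes a climb of 3.8 kcal/mol in electronic energy to the saddle point. The path began from a single starting conformer. For the barrier in electronic energy the guess stood at 6.5 kcal/mol, 2.7 kcal/mol too high. And how far uphill does the step end? The second minimum sits 1.9 kcal/mol above the first in electronic energy. The forecast of 3.5 kcal/mol for end minus start in electronic energy proved 1.6 kcal/mol too high. One barrier of the step, forward or back, lies near the error of the method. What does free energy add? The thermal terms come from the uncorrected potential. The step costs 3.2 kcal/mol as the free energy of activation at 298 K and one atmosphere (Grimme's treatment of low modes). In free energy at 298 K, end minus start is 1.3 kcal/mol. Just this step of the cycle was computed.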